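As drawn in `C=[CH:2]C.[H]/[N:1]=[CH:4]/[CH:9]=[C:8]=[O:7]>>C=[C:2](C)[C:8](=[O:7])/[CH:9]=[CH:4]\[NH2:1]`, the reacting carbon C2 of propene carries a methyl group, a methylene end and H2, while the second molecule is an open chain running from N1, which bears one hydrogen, through C4 and C9, each bearing one hydrogen, to the ketene carbon C8 and its oxygen O7. In this step a carbon-carbon bond forms, a hydrogen-nitrogen bond forms, a carbon-hydrogen bond breaks, a carbon-carbon single bond becomes a double bond, a carbon-carbon double bond becomes a single bond and a carbon-nitrogen double bond becomes a single bond; the steps of its class, steps that start from two molecules, taken from a public data set and computed anew, all share this pattern of bonds between the same elements. For the class it counts which bonds change and which of them share an atom, nothing else in the molecules; no member has more than 9 non-hydrogen atoms. In the chain, N1 is double-bonded to C4, C9 is double-bonded to C8, and C8 is double-bonded to O7. Between the two molecules, H2 passes from C2 to N1: the C2-H2 bond breaks and the N1-H2 bond forms. In the same step C2 joins the ketene carbon, and the new C8-C2 bond forms. Along the chain, N1-C4 drops to a single bond, C9-C4 rises to a double bond and C8-C9 drops to a single bond. At the saddle point six of the seven named atoms form a ring, and the other labelled atom lies outside it. In the product C8 is a ketone carbon between C2 and C9, C2 bears C8 in place of H2, and N1 is an amino nitrogen with two hydrogens. Geometries from B3LYP-D3(BJ)/def2-SVP; on them electronic energies in the gas phase, barriers from the separated molecules. Between B3LYP-D3(BJ)/def2-SVP and ωB97M-V/def2-TZVP this step's barrier moves by +10.5 kcal/mol: from 21.9 kcal/mol to 32.4 kcal/mol. Over 51 steps of the class, computed alike, that change has a median of +7.4 kcal/mol; its middle eight tenths run from +6.2 kcal/mol to +9.9 kcal/mol: this step lies over the upper end of that span. The rule to carry over to a next step of this class computed alike: barrier at B3LYP-D3(BJ)/def2-SVP plus the class's median gives the barrier at ωB97M-V/def2-TZVP, within 2.5 kcal/mol for eight of ten or more of the steps counted. With nothing added this step's barriers at B3LYP-D3(BJ)/def2-SVP and at ωB97M-V/def2-TZVP lie 10.5 kcal/mol apart; the class's median added gives a sum of 29.3 kcal/mol, 3.1 kcal/mol away: outside the allowance. This step is itself among the 51 steps counted.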